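Two small molecules are drawn for this step, and the reacting atoms can be read directly from them. In `[CH2:6]=[O+:7][O-:8]` the carbon C6 is a methylene end, carrying two hydrogens and doubly bonded to the oxygen O7, which bears the formal positive charge. The terminal oxygen O8 is bonded to O7 alone and bears the formal negative charge. In `CC[OH:3]` the oxygen O3 carries an ethyl group and the hydrogen H3. The labelled step is drawn as `[CH2:6]=[O+:7][O-:8].CC[OH:3]>>CC[O:3][CH2:6][O:7][OH:8]`. As drawn, from left to right, this step is a gas-phase addition of the O-H bond of a single water or alcohol molecule across a carbonyl oxide.

The drawing settles which bonds are involved. Two bonds form, C6-O3 and O8-H3, and one breaks, O3-H3. C6-O7 drops to a single bond. The product as drawn carries no formal charges, and its chain runs from O3 through C6 and O7 to O8, which now bears the former H3. The drawing leaves open where the transition state lies on the path and how the three bonds change relative to one another.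

To follow these bonds, the bond orders are of Wiberg's kind, in the IAO basis. For the energies, barriers are counted from the complex of the two partners; unless something else is named they are given in electronic energy, in the gas phase, at B3LYP-D3(BJ)/def2-SVP. The path has a single stage. The atoms to look at are C6, O3, O8 and H3. In the calculation, at 2% of the stretch of the path in which the bonds change the electronic energy at B3LYP-D3(BJ)/def2-SVP in the gas phase is 1.8 kcal/mol above the complex of the two partners, with C6-O3 at 2.31 Å (bond order 0.15), O8-H3 at 1.75 Å (0.13), O3-H3 at 1.00 Å (0.75).

Where along the stretch does the transition state come? The transition state comes at 26% of the stretch of the path in which the bonds change. How high does it stand? The computed climb comes out as a 2.9 kcal/mol barrier in electronic energy above the complex of the two partners at B3LYP-D3(BJ)/def2-SVP in the gas phase. Beside it stands a 2.3 kcal/mol barrier in electronic energy above the complex of the two partners at ωB97M-V/def2-TZVP//B3LYP-D3(BJ)/def2-SVP in the gas phase.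

How far have the three bonds moved by the transition state, in bond order? The three forming and breaking bonds have made 19% of their change in bond order at the transition state, on average: by that measure (under 40% early, over 60% late) it is early; where it lies on the way, in per cent of the stretch, is another measure. Of the two bonds at H3, which is further along at that point? O8-H3 and O3-H3 are about equally far along at the transition state. And do O8-H3 and O3-H3 change together or one after the other along the path? Along the path O8-H3 and O3-H3 change together. Where on the stretch is each of the three bonds half changed? C6-O3 is half changed at 42% of the stretch of the path in which the bonds change, O8-H3 is half changed at 45% of that stretch, and O3-H3 is half changed at 46% of that stretch.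

Look again at C6-O3, O8-H3 and O3-H3. In the computed path, at 99% of the stretch of the path in which the bonds change the electronic energy at B3LYP-D3(BJ)/def2-SVP in the gas phase is 37.6 kcal/mol below the complex of the two partners, with C6-O3 at 1.41 Å (bond order 0.96), O8-H3 at 0.98 Å (0.80), O3-H3 at 1.86 Å (0.06). By the calculation, at 99% of that stretch the path is not yet at its end: the energy there lies 3.6 kcal/mol above the minimum at the product end of the path. For the whole step the calculation gives a reaction energy of -41.2 kcal/mol in electronic energy between the minima at the two ends of the path at B3LYP-D3(BJ)/def2-SVP in the gas phase.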